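How does `C[CH:8]([OH:5])[CH:7](N)[CH:1](C)O>>C[CH:8]([CH:1](C)O)[CH:7](N)[OH:5]` actually run, and how high is its barrier?

Let us start with what the drawing gives us. C8 carries a methyl group and the hydroxyl oxygen O5. The central carbon C7 carries an amino group. C1 carries a methyl group and a hydroxyl group of its own. Now set the two sides next to each other: C7-C1 breaks, C8-O5 breaks, C8-C1 forms and C7-O5 forms. O5 thus passes from C8 to C7, and C1 passes from C7 to C8. At the transition state the reacting atoms form a ring of four atoms.

What would one expect from the structures alone? The forecaster reasoned that two groups crossing in opposite directions would have to build two new bonds while two old ones broke. It judged that such a double migration should be among the most demanding single steps. It expected the amino group on C7 to push electron density toward C7 and the groups on C8 to give weak help. It concluded that neither effect would change the nature of the step. The forecaster also reasoned that an electronegative oxygen, which it mistook for a good leaving group although a plain hydroxyl is a poor one, should travel further along its path than the migrating carbon. It expected C8-O5 to have gone further in breaking than C8-C1 in forming. It pictured both of these bonds as stretched at the transition state.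

Now for the geometry. The bonds that must break begin with C7-C1 at 1.55 Å at the reactant end of the path and C8-O5 at 1.43 Å. The optimised saddle point has 2.21 Å for C8-C1 and 2.21 Å for C7-O5 and 2.29 Å for C7-C1 and 2.09 Å for C8-O5 at the transition state. The forecast of 2.02 Å for C8-C1 was 0.19 Å too short. On the breaking side, the forecast of 1.92 Å for C8-O5 was 0.17 Å too short.

How far has each bond come at that point? By bond order is meant the Wiberg bond order in the IAO basis, by charge the IAO charge, at B3LYP-D3(BJ)/def2-SVP. C7-C1 stands at 74% of its change in bond order at the transition state, and C8-O5 stands at 74% of its change in bond order. Of the new bonds, C8-C1 stands at 33% of its change in bond order, and C7-O5 stands at 19% of its change in bond order. For the two bonds at C8: the blind forecast that C8-O5 would be further along than C8-C1 at the transition state holds: at the transition state, C8-O5 is further along than C8-C1. As for the sequence, along the path C8-O5 changes before C7-O5. Along the path the bonds change in one stage. On average the four forming and breaking bonds stand at 50% of their change in bond order at the transition state, and this is a central transition state.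

That leaves the height of the step. Unless something else is named, an energy here is an electronic energy at ωB97M-V/def2-TZVP on geometries from B3LYP-D3(BJ)/def2-SVP in the gas phase, and a barrier is counted from the minimum at the reactant end of the path. For this passage through the four-membered ring, the calculation arrives at a barrier in electronic energy above the minimum at the reactant end of the path at ωB97M-V/def2-TZVP//B3LYP-D3(BJ)/def2-SVP in the gas phase that comes to 99.6 kcal/mol. The blind forecast of 58.0 kcal/mol for the barrier in electronic energy above the minimum at the reactant end of the path at ωB97M-V/def2-TZVP//B3LYP-D3(BJ)/def2-SVP in the gas phase was 41.6 kcal/mol too low. The step closes with a -3.5 kcal/mol reaction energy in electronic energy between the minima at the two ends of the path at ωB97M-V/def2-TZVP//B3LYP-D3(BJ)/def2-SVP in the gas phase.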